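`[N-:8]=[N+:9]=[O:7].COC[CH:4]=[CH2:3]`

Study notes on this step, for later. C4 carries the methoxymethyl group and one hydrogen, and C3, its partner across the double bond, is a bare methylene end. In the other molecule O7 and N8 are the two ends of a three-atom chain with N9 in the middle; N8 bears the formal negative charge and N9 the formal positive one.

The reaction as drawn: `[N-:8]=[N+:9]=[O:7].COC[CH:4]=[CH2:3]>>COC[C@@H:4]1[O:7][N:9]=[N:8][CH2:3]1`.

The step drawn here, read from left to right, is a 1,3-dipolar cycloaddition of nitrous oxide to an alkene.

Two bonds must form, O7-C4 and N8-C3, and the new ring holds O7, N9, N8, C3 and C4, five atoms in all. C4-C3 drops to a single bond, and so does O7-N9.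

How hard should this be? The forecaster reasoned that this dipole was a reluctant one. It thought the frontier orbitals of the dipole would lie far from those of a simple alkene. It argued that the cumulated double bonds would stabilise the pi system of the dipole. Bending the chain toward the ring geometry should cost considerable energy. The forecaster judged that the methoxymethyl group would lower the barrier only marginally.

And the energy of the product? Two new bonds should replace one carbon-carbon pi bond and one pi bond of the dipole. The forecaster reasoned that a high-energy dipole would make ring formation clearly downhill. It expected the weak nitrogen-oxygen bond of the product to limit the exothermicity.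

Convention for these notes: the level is ωB97M-V/def2-TZVP//B3LYP-D3(BJ)/def2-SVP in the gas phase, the energies are given in electronic energy and a barrier is counted from the separated molecules, unless something else is named.

The saddle point stands at a barrier of 28.4 kcal/mol above the separated molecules, in electronic energy at ωB97M-V/def2-TZVP//B3LYP-D3(BJ)/def2-SVP in the gas phase. The blind forecast of 27.0 kcal/mol for the barrier in electronic energy above the separated molecules at ωB97M-V/def2-TZVP//B3LYP-D3(BJ)/def2-SVP in the gas phase was 1.4 kcal/mol too low, which counts as a hit.

Now the same geometries under other functionals and basis sets. The barrier in electronic energy above the separated molecules in the gas phase, always with the saddle point and the minima on both sides as optimised at B3LYP-D3(BJ)/def2-SVP, comes to 23.2 kcal/mol at B3LYP-D3(BJ)/def2-SVP, 25.6 kcal/mol at PBE0-D3(BJ)/def2-TZVP, 27.5 kcal/mol at ωB97X-D/6-311+G(d,p), 27.5 kcal/mol at ωB97X-D/def2-SVP and 28.4 kcal/mol at ωB97M-V/def2-TZVP.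

Each shift gets its own line. With B3LYP-D3(BJ)/def2-SVP as the reference, PBE0-D3(BJ)/def2-TZVP//B3LYP-D3(BJ)/def2-SVP gives a barrier, counted from the separated molecules, that is 2.4 kcal/mol higher, in electronic energy in the gas phase. Next, with B3LYP-D3(BJ)/def2-SVP as the reference, ωB97X-D/6-311+G(d,p)//B3LYP-D3(BJ)/def2-SVP gives a barrier, counted from the separated molecules, that is 4.3 kcal/mol higher, in electronic energy in the gas phase. And for the smaller basis, with B3LYP-D3(BJ)/def2-SVP as the reference, ωB97X-D/def2-SVP//B3LYP-D3(BJ)/def2-SVP gives a barrier, counted from the separated molecules, that is 4.3 kcal/mol higher, in electronic energy in the gas phase.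

Solvent comes last, as a continuum in place of the bare molecules. For acetonitrile, going from the gas phase to a conductor-like polarizable continuum model of acetonitrile at B3LYP-D3(BJ)/def2-SVP, in electronic energy, moves the barrier, counted from the separated molecules, by 0.3 kcal/mol: the two values count as about the same. The second acetonitrile model works out like this: going from the gas phase to the SMD (solvation model based on density) continuum model of acetonitrile at B3LYP-D3(BJ)/def2-SVP, in electronic energy, lowers the barrier, counted from the separated molecules, by 1.3 kcal/mol. For toluene, going from the gas phase to a conductor-like polarizable continuum model of toluene at B3LYP-D3(BJ)/def2-SVP, in electronic energy, moves the barrier, counted from the separated molecules, by 0.2 kcal/mol: the two values count as about the same. The second toluene model closes the round: going from the gas phase to the SMD (solvation model based on density) continuum model of toluene at B3LYP-D3(BJ)/def2-SVP, in electronic energy, moves the barrier, counted from the separated molecules, by 0.9 kcal/mol: the two values count as about the same.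

Where does the step lead?

The path ends on a reaction energy of -9.3 kcal/mol between the minima at the two ends of the path, in electronic energy at ωB97M-V/def2-TZVP//B3LYP-D3(BJ)/def2-SVP in the gas phase.

The same minima show a reaction energy of -4.2 kcal/mol between the minima at the two ends of the path, in electronic energy at B3LYP-D3(BJ)/def2-SVP in the gas phase.

The two sides show a reaction energy of -14.3 kcal/mol between the separate, relaxed molecules of the two sides, in electronic energy at ωB97M-V/def2-TZVP//B3LYP-D3(BJ)/def2-SVP in the gas phase.

The blind forecast of -19.0 kcal/mol for the reaction energy in electronic energy between the separate, relaxed molecules of the two sides at ωB97M-V/def2-TZVP//B3LYP-D3(BJ)/def2-SVP in the gas phase was 4.7 kcal/mol too low.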